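`C[S@:7](=O)[O:8][CH2:5][C:4](c1ccc(Br)cc1)=[CH2:3]`

Both reactions share one reacting frame. S7 carries a methyl group and an oxygen, and a second oxygen, O8, joins S7 to C5. C5 is bonded to C4, and a double bond links C4 to C3. The 4-bromophenyl reaction is drawn as `C[S@:7](=O)[O:8][CH2:5][C:4](c1ccc(Br)cc1)=[CH2:3]>>C[S@@:7](=O)([CH2:3][C:4](c1ccc(Br)cc1)=[CH2:5])=[O:8]`, and the trimethylsilyl reaction as `C[Si](C)(C)[C:4](=[CH2:3])[CH2:5][O:8][S@@:7](C)=O>>C[Si](C)(C)[C:4]([CH2:3][S@:7](C)(=O)=[O:8])=[CH2:5]`.

In each reaction C3-S7 forms and C5-O8 breaks, in the same step. C3-C4 drops to a single bond, and C4-C5 and S7-O8 each rise to a double bond. The reacting atoms C3, C4, C5, O8 and S7 form a ring of five atoms at the transition state.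

What, then, is different? Only the group on C4: a 4-bromophenyl group in one member, a trimethylsilyl group in the other. C4 neither forms nor breaks a bond as drawn, and it stands directly next to C3 and C5, the carbons that do. Does a group in that position touch the barrier? Does it touch the two bonds at the transition state? Does it touch the end of the step?

The barrier comes first. What follows is electronic energy at ωB97M-V/def2-TZVP on geometries from B3LYP-D3(BJ)/def2-SVP in the gas phase wherever nothing else is named, with each barrier counted from the reactant at its lowest located minimum. In the calculation, from the trimethylsilyl member to the 4-bromophenyl member the barrier in electronic energy above the reactant at its lowest located minimum at ωB97M-V/def2-TZVP//B3LYP-D3(BJ)/def2-SVP in the gas phase goes up by 1.4 kcal/mol, from 34.6 kcal/mol to 36.0 kcal/mol.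

Now the transition states. Bond orders are Wiberg bond orders in the IAO basis, at B3LYP-D3(BJ)/def2-SVP. Two bonds are at issue in each member: C5-O8, which breaks, and then C3-S7, which forms. Which of them has come further? Here C5-O8 is further along than C3-S7 at the transition state of the trimethylsilyl member, and C5-O8 is further along than C3-S7 at the transition state of the 4-bromophenyl member.

How do the two members compare on these bonds, in distance and in share of change? Side by side, the two members are about the same in the C3-S7 distance, the C5-O8 distance, the share of its change in bond order that C3-S7 has made and the share of its change in bond order that C5-O8 has made, all at the transition state. And where on the path does the saddle point stand? The calculation places it clearly: the transition state is central in both members.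

Where does the step end? S7 is now bonded to C3 and to two oxygens, and the double bond lies between C4 and C5, as in `C=C(CS(C)(=O)=O)c1ccc(Br)cc1`. For the two reactions, the reaction energy in electronic energy between the separate, relaxed molecules of the two sides at ωB97M-V/def2-TZVP//B3LYP-D3(BJ)/def2-SVP in the gas phase for the 4-bromophenyl member, -11.1 kcal/mol, is higher than that for the trimethylsilyl member, -12.7 kcal/mol.

Last, the pair of barriers again: the barrier in electronic energy above the reactant at its lowest located minimum at B3LYP-D3(BJ)/def2-SVP in the gas phase for the 4-bromophenyl member, 36.4 kcal/mol, is higher than that for the trimethylsilyl member, 33.7 kcal/mol.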